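Start with what the drawing can vouch for: `Brc1ccc([C:9]#[N+:2][S-:6])cc1.C[C:7]#[C:5]Br>>C[c:7]1[c:9](-c2ccc(Br)cc2)[n:2][s:6][c:5]1Br`. On the left, C9 carries a benzene ring with a bromine atom at the opposite position, and C9 is joined to N2 by a triple bond. N2 carries a formal positive charge, and its neighbour S6 carries a formal negative charge. In the second molecule, a triple bond joins C7, which bears a methyl group, to C5, which bears a bromine atom.

The product demands two new bonds, C9-C7 and S6-C5, and its drawing shows a five-membered ring. The step drawn here, read from left to right, is a 1,3-dipolar cycloaddition of a nitrile sulfide to an alkyne.

What can a drawing not tell us? It gives no height for the barrier and no energy for the product. The saddle point and the minima on both sides were optimised at B3LYP-D3(BJ)/def2-SVP, and every other level here is a single point on those geometries. So two questions stand open. How high is the barrier at each level? And how far does each single point lie from the geometry's own level?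

Before any number is trusted, its terms have to be clear: what follows is electronic energy at B3LYP-D3(BJ)/def2-SVP in the gas phase wherever nothing else is named, with each barrier counted from the separated molecules. How high is the pass, then? The calculation finds a barrier in electronic energy above the separated molecules at B3LYP-D3(BJ)/def2-SVP in the gas phase that comes to 11.0 kcal/mol. Is that figure tied to its level? The first single point brings a barrier in electronic energy above the separated molecules at M06-2X/6-31G(d)//B3LYP-D3(BJ)/def2-SVP in the gas phase that comes to 15.5 kcal/mol. The second single point brings a barrier in electronic energy above the separated molecules at ωB97M-V/def2-TZVP//B3LYP-D3(BJ)/def2-SVP in the gas phase that comes to 14.5 kcal/mol.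

How does the product side lie against the two reactants? The optimised minima give a reaction energy of -80.1 kcal/mol in electronic energy between the separate, relaxed molecules of the two sides at B3LYP-D3(BJ)/def2-SVP in the gas phase. The first single point yields a reaction energy of -83.3 kcal/mol in electronic energy between the separate, relaxed molecules of the two sides at M06-2X/6-31G(d)//B3LYP-D3(BJ)/def2-SVP in the gas phase. The second yields a reaction energy of -88.0 kcal/mol in electronic energy between the separate, relaxed molecules of the two sides at ωB97M-V/def2-TZVP//B3LYP-D3(BJ)/def2-SVP in the gas phase.

What remains is the size of each shift in the barrier, taken in the same order of levels. Set against B3LYP-D3(BJ)/def2-SVP, M06-2X/6-31G(d)//B3LYP-D3(BJ)/def2-SVP raises the barrier, counted from the separated molecules, by 4.4 kcal/mol, both in electronic energy in the gas phase. Next in line, set against B3LYP-D3(BJ)/def2-SVP, ωB97M-V/def2-TZVP//B3LYP-D3(BJ)/def2-SVP raises the barrier, counted from the separated molecules, by 3.4 kcal/mol, both in electronic energy in the gas phase.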